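I start with the drawing, `C[C@@H]1[C@H:4]([C:1]#[N:6])[C@@H:7]1[CH3:3]>>C[C@H]([CH:4]=[C:1]=[NH:6])[CH:7]=[CH2:3]`. The reactant `[CH3:3][C@@H:7]1[C@H](C)[C@@H:4]1[C:1]#[N:6]` is a three-membered carbon ring. C4 carries the cyano group, C1 and N6. C7 sits next to C4 in the ring and carries a methyl group, C3, with H3 on it. The third ring carbon carries the other methyl group and keeps it throughout.

Now I read the product, `[CH2:3]=[CH:7][C@H](C)[CH:4]=[C:1]=[NH:6]`. The former H3 sits on N6, so N6-H3 forms. It came from the methyl group, so C3-H3 breaks. The ring is open, so C7-C4 breaks. C7-C3 rises to a double bond. C4-C1 rises to a double bond as well. C1-N6 is drawn triple in the reactant and double in the product. I count six reacting atoms: H3, C3, C7, C4, C1, N6. At the saddle point they form a ring of six atoms.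

That settles what happens. It leaves the energies open. How high is the climb to that saddle point? How much does the number move when the level changes? I need a convention before any energy goes down. Here it is: the level is B3LYP-D3(BJ)/def2-SVP in the gas phase and the energies are given in electronic energy, unless something else is named; a barrier is counted from the minimum at the reactant end of the path.

I begin with the level of the geometries themselves. For the climb the calculation gives a barrier of 48.3 kcal/mol in electronic energy above the minimum at the reactant end of the path at B3LYP-D3(BJ)/def2-SVP in the gas phase. For the energy change across the step it gives a reaction energy of 22.3 kcal/mol in electronic energy between the minima at the two ends of the path at B3LYP-D3(BJ)/def2-SVP in the gas phase.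

Next I keep the functional and the basis set and leave out the dispersion term. The calculation then gives a barrier of 50.3 kcal/mol in electronic energy above the minimum at the reactant end of the path at B3LYP/def2-SVP//B3LYP-D3(BJ)/def2-SVP in the gas phase. Put as a difference, at B3LYP-D3(BJ)/def2-SVP, in electronic energy, the D3(BJ) dispersion term lowers the barrier, counted from the minimum at the reactant end of the path, by 2.0 kcal/mol. The reaction energy is the next thing to check, and the calculation gives a reaction energy of 22.2 kcal/mol in electronic energy between the minima at the two ends of the path at B3LYP/def2-SVP//B3LYP-D3(BJ)/def2-SVP in the gas phase.

Then I change the functional and the basis set. What does the climb come to now? The calculation gives a barrier of 55.5 kcal/mol in electronic energy above the minimum at the reactant end of the path at M06-2X/def2-TZVP//B3LYP-D3(BJ)/def2-SVP in the gas phase. Against the geometries' own level, going from B3LYP-D3(BJ)/def2-SVP to M06-2X/def2-TZVP//B3LYP-D3(BJ)/def2-SVP, in electronic energy in the gas phase, raises the barrier, counted from the minimum at the reactant end of the path, by 7.2 kcal/mol. One number remains, the energy change across the step, for which the calculation gives a reaction energy of 26.3 kcal/mol in electronic energy between the minima at the two ends of the path at M06-2X/def2-TZVP//B3LYP-D3(BJ)/def2-SVP in the gas phase.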